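What happens when a dioxirane meets a pyridine that carries a phenyl group, and how high is the barrier?

Start with what the drawing gives you. The pyridine `c1ccc(-c2cc[n:2]cc2)cc1` has its phenyl group on the ring carbon opposite N2, and a ring carbon stands on each side of N2. The dioxirane `[CH2:9]1[O:4][O:3]1` is a three-membered ring. Its O4 is bonded to both O3 and C9, and C9 carries two hydrogens. Drawn in full, the step is `c1ccc(-c2cc[n:2]cc2)cc1.[CH2:9]1[O:4][O:3]1>>c1ccc(-c2cc[n+:2]([O-:4])cc2)cc1.[CH2:9]=[O:3]`. As drawn, from left to right, this step is an oxidation of a pyridine at nitrogen to its N-oxide by a dioxirane. So N2-O4 forms, O4-O3 and O4-C9 break, and O3-C9 rises to a double bond.

Before any calculation, the forecaster reasoned that the lone pair on N2 would attack O4 and push out O3 as a substitution at oxygen. It reasoned that O4-C9 could break only once O4 had lost O3 and gained N2, so N2-O4 should change before O4-C9. It expected two stages on the path: the substitution at oxygen, then the release of the carbonyl fragment. The forecaster thought the step strongly exothermic, so the transition state should sit early. For the barrier, the forecaster reasoned that dioxiranes should oxidise nitrogen nucleophiles fast and that a pyridine should be a weaker nucleophile than an aliphatic amine.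

Now follow the path through the calculation. What follows is electronic energy at B3LYP-D3(BJ)/def2-SVP in the gas phase, with each barrier counted from the complex of the two partners, wherever nothing else is named. By bond order is meant the Wiberg bond order in the IAO basis. Keep your eye on O4 and its neighbours N2, O3 and C9. 23% into the stretch of the path in which the bonds change, the electronic energy at B3LYP-D3(BJ)/def2-SVP in the gas phase stands at 12.7 kcal/mol above the complex of the two partners; N2-O4 is 2.00 Å long (bond order 0.25), O4-O3 is 1.73 Å long (0.70), O4-C9 is 1.38 Å long (0.94).

Where does the transition state lie? The transition state comes at 45% of the stretch of the path in which the bonds change. The blind forecast that the transition state would be early holds: early or late is judged here by the bond orders: on average the three forming and breaking bonds have come 37% of their way at the transition state (early under 40%, late over 60%), which makes it early; the place on the way, in per cent of the stretch, is a second measure.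

How high is the saddle point? The calculation gives a barrier of 24.7 kcal/mol at ωB97M-V/def2-TZVP//B3LYP-D3(BJ)/def2-SVP in the gas phase, in electronic energy, above the complex of the two partners. Beside it stands a barrier of 16.0 kcal/mol at B3LYP-D3(BJ)/def2-SVP in the gas phase, in electronic energy, above the complex of the two partners. The blind forecast of 13.0 kcal/mol for the barrier in electronic energy above the complex of the two partners at B3LYP-D3(BJ)/def2-SVP in the gas phase was 3.0 kcal/mol too low.

In what sequence do the bonds at O4 change? Along the path O4-C9 lags behind O4-O3. For the sequence, the blind forecast that N2-O4 would change before O4-C9 along the path has the numbers leaning in its favour: the bond orders put N2-O4 ahead, though not by enough on every measure for a firm call. As to the shape of the path, the forecast that the path would run in two stages does not hold: the path runs in one stage.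

Return to O4 and its neighbours N2, O3 and C9 once more. 100% into the stretch of the path in which the bonds change, the electronic energy at B3LYP-D3(BJ)/def2-SVP in the gas phase stands at 24.1 kcal/mol below the complex of the two partners; N2-O4 is 1.27 Å long (bond order 1.23), O4-O3 is 2.49 Å long (0.06), O4-C9 is 2.02 Å long (0.18). At 100% of that stretch the path is not yet at its end: the energy there lies 12.9 kcal/mol above the minimum at the product end of the path. The calculation finds a -37.0 kcal/mol reaction energy at B3LYP-D3(BJ)/def2-SVP in the gas phase, in electronic energy, between the minima at the two ends of the path. B3LYP-D3(BJ)/def2-SVP puts this step's reaction energy too low: on the same geometries ωB97M-V/def2-TZVP gives -29.9 kcal/mol.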